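Where do the bonds change in this step? In the four-membered carbon ring on the left of the reaction `C[C:2]1=[CH:9][C:6](=O)[CH:5]1O>>C/[C:2]([CH:9]=[C:6]=O)=[CH:5]\O`. A carbon-carbon bond breaks, two carbon-carbon single bonds become double bonds and a carbon-carbon double bond becomes a single bond: this pattern the step shares with the other members of its class, steps that start from one molecule, all from a public data set, all recomputed at one level. In the steps of one class the same bonds change and the same ones share an atom; the members have at most 10 non-hydrogen atoms.

What is the reactant? It is a cyclobutenone, and you can walk its ring from C2 through C9 and C6 to C5 and back to C2, with the double bond between C2 and C9. C2 bears a methyl group and C9 a hydrogen. C6 is the ring's carbonyl carbon. C5 stands between C6 and C2 and bears a hydroxyl group and a hydrogen.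

Which bonds change, then? C5-C6 breaks, the single bond from the carbonyl carbon to the carbon with the hydroxyl group, and the ring opens there. C2-C9 drops to a single bond. C5-C2 rises to a double bond, and C6-C9 rises to a double bond.

What is new on the right? You now have an open chain that ends in a ketene: C6 bears double bonds to its oxygen and to C9, and C9 bears a hydrogen. C5, with its hydroxyl group and hydrogen, is now an enol carbon, doubly bonded to C2, and the drawing places the hydroxyl group on the same side of that double bond as the methyl group on C2.

In this class one molecule passes through the saddle point; level, geometries and harmonic frequencies: B3LYP-D3(BJ)/def2-SVP; an ideal gas, 298.15 K, 1 atm; barriers count from the minimum at the reactant end of the path. Three terms lead from the electronic barrier to the free energy of activation: zero-point energy, thermal enthalpy, and minus the temperature times the entropy, each as a change. This step has an electronic barrier of 21.7 kcal/mol; in free energy it stands at 20.0 kcal/mol: a correction of -1.7 kcal/mol. -0.1 kcal/mol is the entropy term by itself: translation and nearly all rotation of the single molecule carry through to the saddle point unchanged. Counted over 35 of the class's steps, the correction has a median of -1.6 kcal/mol; the middle four fifths reach from -2.6 kcal/mol to -1.0 kcal/mol; the step told here lies inside that range. On a further step of the class take 1.6 kcal/mol off the electronic barrier and keep a margin of 1.0 kcal/mol: that held in at least four of five counted steps. On this step the rule predicts 20.1 kcal/mol, the calculation finds 20.0 kcal/mol, 0.1 kcal/mol away, inside the margin.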